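Question: for the attack of `CC(C)(C)[O-:4]` on `COC[C@H]1[CH2:3][O:2]1`, which numbers can all be quoted as the barrier of one and the same saddle point?

Two bonds change. O4-C3 forms, and C3-O2 breaks. O4 is the anionic oxygen of the alkoxide. C3 is the methylene carbon of the three-membered ring, and O2 is the ring oxygen, which carries the negative charge in the product `COC[C@H]([O-])COC(C)(C)C`. The whole step reads `CC(C)(C)[O-:4].COC[C@H]1[CH2:3][O:2]1>>COC[C@@H]([CH2:3][O:4]C(C)(C)C)[O-:2]`. How high is the saddle point, in which kind of energy, and counted from where?

A convention has to come ahead of any value: what follows is electronic energy at ωB97M-V/def2-TZVP on geometries from B3LYP-D3(BJ)/ma-def2-SVP (with p functions on hydrogen) in a conductor-like polarizable continuum model of methanol wherever nothing else is named, with each barrier counted from the separated molecules; the geometries were optimised in that medium too. In that convention the calculation gives a barrier in electronic energy above the separated molecules at ωB97M-V/def2-TZVP//B3LYP-D3(BJ)/ma-def2-SVP (with p functions on hydrogen) in a conductor-like polarizable continuum model of methanol that comes to 12.2 kcal/mol.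

Now the kind of energy is varied while the starting point is kept. Zero-point energy is the vibrational energy that a molecule keeps even in its lowest vibrational state. With it included, the result is a barrier in electronic energy with zero-point energy above the separated molecules at ωB97M-V/def2-TZVP//B3LYP-D3(BJ)/ma-def2-SVP (with p functions on hydrogen) in a conductor-like polarizable continuum model of methanol that comes to 12.5 kcal/mol. The next kind is a barrier in enthalpy above the separated molecules at ωB97M-V/def2-TZVP//B3LYP-D3(BJ)/ma-def2-SVP (with p functions on hydrogen) in a conductor-like polarizable continuum model of methanol that comes to 12.6 kcal/mol. What does the step to free energy do? At the level of the geometries, going from electronic energy to free energy (harmonic, 1 atm) at B3LYP-D3(BJ)/ma-def2-SVP (with p functions on hydrogen) in a conductor-like polarizable continuum model of methanol raises the barrier, counted from the separated molecules, by 11.1 kcal/mol. The saddle point then stands at a barrier in free energy (harmonic, 1 atm) above the separated molecules at ωB97M-V/def2-TZVP//B3LYP-D3(BJ)/ma-def2-SVP (with p functions on hydrogen) in a conductor-like polarizable continuum model of methanol that comes to 23.3 kcal/mol. With the other treatment of the low modes one finds a barrier in free energy (low modes after Grimme, 1 atm) above the separated molecules at ωB97M-V/def2-TZVP//B3LYP-D3(BJ)/ma-def2-SVP (with p functions on hydrogen) in a conductor-like polarizable continuum model of methanol that comes to 24.4 kcal/mol. Changing the standard state as well leaves a barrier in free energy (low modes after Grimme, 1 M) above the separated molecules at ωB97M-V/def2-TZVP//B3LYP-D3(BJ)/ma-def2-SVP (with p functions on hydrogen) in a conductor-like polarizable continuum model of methanol that comes to 22.5 kcal/mol.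

The remaining question is the starting point of the count. Two molecules react here, and the count can begin at either of two places. How far apart do the two zeros lie? For the geometry level, counted from the complex of the two partners the barrier in electronic energy at B3LYP-D3(BJ)/ma-def2-SVP (with p functions on hydrogen) in a conductor-like polarizable continuum model of methanol is 1.8 kcal/mol higher than counted from the separated molecules. One caution: in a basis of this size each partner borrows the other's basis functions once the two are close, which lowers the complex and the transition state by a few kcal/mol against the separated molecules (basis-set superposition). Counted from that complex, the same saddle point has a barrier in electronic energy above the complex of the two partners at ωB97M-V/def2-TZVP//B3LYP-D3(BJ)/ma-def2-SVP (with p functions on hydrogen) in a conductor-like polarizable continuum model of methanol that comes to 15.3 kcal/mol.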